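`C[N-:8][N+:6]#[C:7]C(F)(F)F.C[C:4](C)=[CH2:5]>>C[N:8]1[N:6]=[C:7](C(F)(F)F)[CH2:5][C:4]1(C)C`

`C[N-:8][N+:6]#[C:7]C(F)(F)F.C[C:4](CO)=[CH2:5]>>C[N:8]1[N:6]=[C:7](C(F)(F)F)[CH2:5][C@:4]1(C)CO`

The pair shown is made of two reactions of a single class: from left to right as drawn, a 1,3-dipolar cycloaddition of a nitrile imine to an alkene each time.

Both reactions start from the same nitrile imine, `C[N-:8][N+:6]#[C:7]C(F)(F)F`, and in both the second partner on the left-hand side is an alkene with the double bond C5-C4, C5 being its methylene end. In the methyl member that alkene is `C[C:4](C)=[CH2:5]`; in the hydroxymethyl member it is `C[C:4](CO)=[CH2:5]`. The right-hand side of each reaction is a single molecule: `C[N:8]1[N:6]=[C:7](C(F)(F)F)[CH2:5][C:4]1(C)C` for the methyl member and `C[N:8]1[N:6]=[C:7](C(F)(F)F)[CH2:5][C@:4]1(C)CO` for the hydroxymethyl member. It holds two bonds that the left-hand side lacks, C7-C5 and N8-C4, and these close a five-membered ring of N8, N6, C7, C5 and C4. C5-C4 drops to a single bond. C7-N6, drawn triple on the left-hand side, is drawn double on the right-hand side, and the formal charges on N8 and N6 are gone. Every pair of atoms bonded on the left-hand side is still bonded on the right-hand side. The one group that is changed stands on C4: C4 carries two methyl groups in the methyl member, and one methyl and one hydroxymethyl group in the hydroxymethyl member. On both sides of both reactions this group is attached directly to C4, an atom whose bonds change, with the oxygen of the hydroxymethyl group one carbon away from C4.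

Lower means more negative or less positive, and a lower member is named only where the two differ by more than 1.0 kcal/mol; what is compared throughout is the reaction energy at B3LYP-D3(BJ)/def2-SVP in the gas phase; a reaction energy is, for both members, the difference between the separate, relaxed molecules of the two sides, left-hand side subtracted from right-hand side; the structures of reactants and products were optimised once, at B3LYP-D3(BJ)/def2-SVP, and their harmonic frequencies come from that level too; free energy is meant at 298.15 K, with each molecule as an ideal gas at 1 atm; a product that is one molecule has less free motion than the two reactants had, and only the free energy counts that loss of entropy.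

Taken in electronic energy, the reaction energy is -70.1 kcal/mol in the methyl member's case and -71.2 kcal/mol in the hydroxymethyl member's: the hydroxymethyl member is lower in reaction energy by 1.1 kcal/mol.

For the reaction energy in free energy the calculation returns -50.5 kcal/mol for the methyl member and -50.5 kcal/mol for the hydroxymethyl member, one and the same value to the tenth: no lower member is named.

Run the hydroxymethyl member's reaction forwards and the methyl member's backwards, on paper: the energy of that exchange is the hydroxymethyl member's reaction energy less the methyl member's.

Between electronic energy and free energy the shifts in reaction energy are +19.6 kcal/mol for the methyl member, +20.7 kcal/mol for the hydroxymethyl member: the difference goes from -1.1 kcal/mol to 0.0 kcal/mol, a change of 1.1 kcal/mol.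

For this class the count runs over 149 pairs, which draw on 178 reactions: the median sizes are 19.2 kcal/mol for the shift of a reaction energy and 0.4 kcal/mol for the change of a difference; in eight pairs out of ten the change stays at 0.8 kcal/mol or less; 101 pairs can be ranked in electronic energy, and in free energy the ranking is unchanged in 93, reversed in none and lost, as too close, in 8; that count includes this pair.

On a further pair from this class, no correction is applied: the difference in electronic energy is taken over in free energy, and eight times out of ten that misses by 0.8 kcal/mol or less; the ranking is kept in 93 of 101 ranked pairs; for a single reaction energy the median shift is 19.2 kcal/mol, two times the difference's 0.4 kcal/mol or more; whether the harmonic treatment is right in itself, these counts do not say.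

This pair's own difference changes by 1.1 kcal/mol between the two settings, outside the rule's 0.8 kcal/mol; the ranking that can be given in electronic energy, with the hydroxymethyl member lower, is too close to call in free energy.

How often such an estimate holds was counted on some computed cases of the class; for further cases it may hold less often.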